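Read as drawn, `CO[C:7](=[CH2:1])[C:8](OC)=[CH2:4].FC(F)C[CH:3]=[O:5]>>CO[C:7]1=[C:8](OC)[CH2:4][O:5][C@H:3](CC(F)F)[CH2:1]1` has methoxy groups on C7 and C8, the inner carbons of the diene, with methylene ends at C1 and C4. The aldehyde carbon C3 carries a difluoroethyl group and is double-bonded to O5. The step drawn here, read from left to right, is a hetero-Diels-Alder reaction of a diene with a heterodienophile. C1-C3 and C4-O5 form in the same step, and the product ring holds six atoms: C1, C7, C8, C4, O5 and C3. C3-O5 drops to a single bond, C7-C8 rises to a double bond, and C1-C7 and C8-C4 drop to single bonds. The transition state is endo, with a ring of six reacting atoms.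

From the structures one would expect the two methoxy groups to make the diene electron-rich. The forecaster reasoned that the difluoroethyl group lowers the empty orbital of the carbonyl. It argued that the carbonyl stays a short, strong double bond and that no acid activates its oxygen. The forecaster concluded that the barrier should sit somewhat below that of a plain diene with a plain aldehyde. For the reaction energy, the forecaster reasoned that two pi bonds are traded for two sigma bonds. It expected the reaction to be clearly downhill and less so than an all-carbon case because the lost carbonyl pi bond should be strong.

Turning to energies, unless something else is named, an energy here is an electronic energy at ωB97M-V/def2-TZVP on geometries from B3LYP-D3(BJ)/def2-SVP in the gas phase and a barrier is counted from the separated molecules. For this saddle point the calculation gives a barrier of 26.4 kcal/mol above the separated molecules, in electronic energy at ωB97M-V/def2-TZVP//B3LYP-D3(BJ)/def2-SVP in the gas phase. On that height, the blind forecast of 21.0 kcal/mol for the barrier in electronic energy above the separated molecules at ωB97M-V/def2-TZVP//B3LYP-D3(BJ)/def2-SVP in the gas phase was 5.4 kcal/mol too low.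

The same structures can be taken to other levels. Keeping the structures of the saddle point and of the minima on both sides as B3LYP-D3(BJ)/def2-SVP gave them, the barrier in electronic energy above the separated molecules in the gas phase is 20.8 kcal/mol at B3LYP-D3(BJ)/def2-SVP, 26.9 kcal/mol at B3LYP/6-31G(d), 27.4 kcal/mol at M06-2X/def2-TZVP, 25.7 kcal/mol at ωB97X-D/def2-TZVP and 26.4 kcal/mol at ωB97M-V/def2-TZVP. Each shift starts from the level of the geometry. From B3LYP-D3(BJ)/def2-SVP to B3LYP/6-31G(d)//B3LYP-D3(BJ)/def2-SVP the barrier, counted from the separated molecules, rises by 6.1 kcal/mol; both barriers are in electronic energy in the gas phase. Next, from B3LYP-D3(BJ)/def2-SVP to M06-2X/def2-TZVP//B3LYP-D3(BJ)/def2-SVP the barrier, counted from the separated molecules, rises by 6.6 kcal/mol; both barriers are in electronic energy in the gas phase. Likewise, from B3LYP-D3(BJ)/def2-SVP to ωB97X-D/def2-TZVP//B3LYP-D3(BJ)/def2-SVP the barrier, counted from the separated molecules, rises by 4.9 kcal/mol; both barriers are in electronic energy in the gas phase.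

Where the step leads is the last question. The step ends with a -14.4 kcal/mol reaction energy between the minima at the two ends of the path, in electronic energy at ωB97M-V/def2-TZVP//B3LYP-D3(BJ)/def2-SVP in the gas phase. The same path shows a -12.8 kcal/mol reaction energy between the minima at the two ends of the path, in electronic energy at B3LYP-D3(BJ)/def2-SVP in the gas phase. The step also has a -22.0 kcal/mol reaction energy between the separate, relaxed molecules of the two sides, in electronic energy at ωB97M-V/def2-TZVP//B3LYP-D3(BJ)/def2-SVP in the gas phase. The blind forecast of -24.0 kcal/mol for the reaction energy in electronic energy between the separate, relaxed molecules of the two sides at ωB97M-V/def2-TZVP//B3LYP-D3(BJ)/def2-SVP in the gas phase was 2.0 kcal/mol too low, which counts as a hit.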